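The starting ether is `Fc1ccc(/[CH:9]=[CH:6]\[O:4][CH2:8][CH:7]=[CH2:2])cc1`. A fluorophenyl ring sits on C9, with the fluorine at the ring position opposite the side chain. C9 is joined by a double bond to C6, and C6 carries the ether oxygen O4. On the other side of O4 comes the methylene carbon C8, then C7, then the terminal methylene carbon C2. C2 bears only hydrogens.

Which bonds must change? C9-C2 forms and O4-C8 breaks. In the drawn product C6-O4 rises to a double bond and C8-C7 rises to a double bond. C9-C6 drops to a single bond, and C7-C2 drops to a single bond. The result is an aldehyde whose neighbouring carbon C9 holds the aryl ring and the allyl group.

Where is the fork? Both paths change the same bonds, and in both the reacting atoms form a ring of six atoms at the transition state. One ring has the boat shape and gives `[CH2:8]=[CH:7][CH2:2][C@H:9]([CH:6]=[O:4])c1ccc(F)cc1`. The other has the chair shape and gives `[CH2:8]=[CH:7][CH2:2][C@@H:9]([CH:6]=[O:4])c1ccc(F)cc1`. The two products are drawn as mirror images, but the hand at C9 is arbitrary: the ether is achiral, so each path gives both enantiomers.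

What would one expect from the structures alone? The forecaster reasoned that a chair would let the two fragments stagger their bonds. It reasoned that a boat would eclipse bonds across the ring and would give poorer overlap at the termini. The forecaster thought that the cis placement of the aryl group would burden both shapes, so that the margin should be somewhat reduced from the usual one. Any attraction between the aryl ring and the allyl double bond in the boat was expected to be too weak to matter, and the remote fluorine was expected to change little. The forecaster expected that the chair path would have the lower barrier by a moderate margin.

For what follows, energies are given in electronic energy at ωB97M-V/def2-TZVP//B3LYP-D3(BJ)/def2-SVP in the gas phase, unless something else is named, and a barrier is counted from the reactant at its lowest located minimum. On the question of which shape: the blind forecast that the chair path would have the lower barrier holds: the barrier in electronic energy above the reactant at its lowest located minimum at ωB97M-V/def2-TZVP//B3LYP-D3(BJ)/def2-SVP in the gas phase on the chair path, 31.3 kcal/mol, is lower than that on the boat path, 35.6 kcal/mol. The blind forecast of 3.0 kcal/mol for the gap by which the chair path would lie below the other, both barriers taken in electronic energy above the reactant at its lowest located minimum at ωB97M-V/def2-TZVP//B3LYP-D3(BJ)/def2-SVP in the gas phase, came out 1.3 kcal/mol too small, which counts as a hit.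

How do the two barriers stand against each other from the common zero? In the calculation, the barrier in electronic energy above the reactant at its lowest located minimum at ωB97M-V/def2-TZVP//B3LYP-D3(BJ)/def2-SVP in the gas phase of the chair path lies 4.3 kcal/mol below that of the boat path. By that measure the chair path is favoured over the boat path, of the paths computed.

Do the product sides separate the paths? Computed for both, the reaction energy in electronic energy between the separate, relaxed molecules of the two sides at ωB97M-V/def2-TZVP//B3LYP-D3(BJ)/def2-SVP in the gas phase on the boat path, -16.5 kcal/mol, and that on the chair path, -16.2 kcal/mol, are about the same. The small gap between them can only come from the conformers computed.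

How far have the bonds come at each saddle point? Here the bond orders are of Wiberg's kind, in the IAO basis and the charges are IAO charges, at B3LYP-D3(BJ)/def2-SVP. Along the reaction coordinate, the transition state is central in both paths. In the boat ring, O4-C8 is further along than C9-C2 at the boat transition state. In the chair ring, O4-C8 is further along than C9-C2 at the chair transition state.

What do the two transition states share? The optimised structures show that the two paths are about the same in the share of its change in bond order that C9-C2 has made, the charge on C9, the charge on O4, the charge on C8 and the charge on C2, all at the transition state.

In what do they differ? The carbon-oxygen bond is the place to look: the share of its change in bond order that O4-C8 has made at the boat transition state, 68%, is larger than that at the chair transition state, 60%.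

What do the barriers look like at the level of the geometries themselves? There, the barrier in electronic energy above the reactant at its lowest located minimum at B3LYP-D3(BJ)/def2-SVP in the gas phase on the chair path, 25.1 kcal/mol, is lower than that on the boat path, 28.3 kcal/mol.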